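`CCC[CH:7]=[O+:4][BH3-:1]`

Begin at the reactant end of the path. Boron B1 carries three hydrogens, H1 among them, and is bonded to oxygen O4. O4 is joined to C7 by a double bond, and C7 carries one hydrogen and a straight chain of three carbons. As drawn, B1 bears a formal negative charge and O4 a formal positive one. The whole step reads `CCC[CH:7]=[O+:4][BH3-:1]>>CCC[CH2:7][O:4][BH2:1]`.

As drawn, from left to right, this step is a hydride shift from boron to carbon in the Lewis adduct of a borane and a carbonyl compound.

Read the two sides against each other. On the right, the former H1 stands on C7, while B1 keeps two hydrogens and its bond to O4. H1-C7 forms and B1-H1 breaks. C7-O4 drops to a single bond. The formal charges on B1 and O4 are gone on the right, and C7 now carries two hydrogens besides O4 and its chain. Both sides hold the same atoms, so nothing enters or leaves. H1 is the one atom that changes its partner, and the chain on C7 takes no part in the drawn change.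

Three matters stay open: where the transition state lies on the path, how far the forming and the breaking bond have changed there, and how high it stands. Two conventions come first. The level is B3LYP-D3(BJ)/def2-SVP in the gas phase and the energies are given in electronic energy, unless something else is named; a barrier is counted from the minimum at the reactant end of the path. Bond orders are Wiberg bond orders in the IAO basis.

The atoms to look at are H1, C7 and B1. 1% into the stretch of the path in which the bonds change, the electronic energy at B3LYP-D3(BJ)/def2-SVP in the gas phase stands at 15.5 kcal/mol above the minimum at the reactant end of the path; H1-C7 is 2.11 Å long (bond order 0.05), B1-H1 is 1.24 Å long (0.89).

The saddle point between the two ends is the next thing to place. Where does the transition state lie? The transition state comes at 6% of the stretch of the path in which the bonds change.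

That place on the path is one measure, and bond order gives another. How far have the forming and the breaking bond changed at the transition state? The two forming and breaking bonds have made 8% of their change in bond order at the transition state, on average: by that measure (under 40% early, over 60% late) it is early; where it lies on the way, in per cent of the stretch, is another measure.

The height of the saddle point remains. How high does it stand? The climb to it comes out as a barrier of 15.6 kcal/mol in electronic energy above the minimum at the reactant end of the path at B3LYP-D3(BJ)/def2-SVP in the gas phase. Beside it stands a barrier of 14.1 kcal/mol in electronic energy above the minimum at the reactant end of the path at ωB97M-V/def2-TZVP//B3LYP-D3(BJ)/def2-SVP in the gas phase.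

The path runs in one stage. Further along the path, look again at H1, C7 and B1.

51% into the stretch of the path in which the bonds change, the electronic energy at B3LYP-D3(BJ)/def2-SVP in the gas phase stands at 0.7 kcal/mol below the minimum at the reactant end of the path; H1-C7 is 1.22 Å long (bond order 0.62), B1-H1 is 1.47 Å long (0.28). At 51% of that stretch the path is not yet at its end: the energy there lies 34.5 kcal/mol above the minimum at the product end of the path. For the step as a whole the calculation finds a reaction energy of -35.2 kcal/mol in electronic energy between the minima at the two ends of the path at B3LYP-D3(BJ)/def2-SVP in the gas phase.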